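Which bonds have to be made and broken in `C[C:4]#[N+:1][N-:7]/[C:6](C)=[N:2]/c1ccc([N+](=O)[O-])cc1>>C[c:4]1[n:1][n:7][c:6](C)[n:2]1-c1ccc([N+](=O)[O-])cc1`? C4-N2 has to be made, and none has to be broken. C6-N2 drops to a single bond, and N7-C6 rises to a double bond. C4-N1 is drawn as a triple bond on the left and as a ring bond on the right.

N1 carries a formal plus charge and N7 a formal minus charge in `C[C:4]#[N+:1][N-:7]/[C:6](C)=[N:2]/c1ccc([N+](=O)[O-])cc1`. C4 bears a methyl group, C6 bears the other methyl group, and N2 bears the nitrophenyl group. The new ring runs through C4, N1, N7, C6 and N2. The product `Cc1nnc(C)n1-c1ccc([N+](=O)[O-])cc1` holds a five-membered ring, and its ring atoms carry no formal charge.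

The step drawn here, read from left to right, is a ring closure of an N-imidoyl nitrile imine to a 4H-1,2,4-triazole.

How high is the barrier of this step, and how far does the number depend on what is counted? What follows is electronic energy at ωB97M-V/def2-TZVP on geometries from B3LYP-D3(BJ)/def2-SVP in the gas phase wherever nothing else is named, with each barrier counted from the minimum at the reactant end of the path. The step has to pass a barrier in electronic energy above the minimum at the reactant end of the path at ωB97M-V/def2-TZVP//B3LYP-D3(BJ)/def2-SVP in the gas phase that comes to 4.8 kcal/mol.

Does that figure stay in place once the vibrations of the molecule are counted? The first correction gives a barrier in electronic energy with zero-point energy above the minimum at the reactant end of the path at ωB97M-V/def2-TZVP//B3LYP-D3(BJ)/def2-SVP in the gas phase that comes to 4.2 kcal/mol. On the geometries' own functional, going from electronic energy to electronic energy with zero-point energy at B3LYP-D3(BJ)/def2-SVP in the gas phase moves the barrier, counted from the minimum at the reactant end of the path, by 0.5 kcal/mol, which counts as about the same.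

What does the thermal term make of it? The same saddle point now stands at a barrier in enthalpy above the minimum at the reactant end of the path at ωB97M-V/def2-TZVP//B3LYP-D3(BJ)/def2-SVP in the gas phase that comes to 3.7 kcal/mol.

The quantity that enters the rate constant comes next: the work needed at fixed temperature and pressure to bring the molecule to the saddle point. For this step the calculation arrives at a barrier in free energy (harmonic, 1 atm) above the minimum at the reactant end of the path at ωB97M-V/def2-TZVP//B3LYP-D3(BJ)/def2-SVP in the gas phase that comes to 5.4 kcal/mol. Going from electronic energy to free energy (harmonic, 1 atm) at B3LYP-D3(BJ)/def2-SVP in the gas phase moves the barrier, counted from the minimum at the reactant end of the path, by 0.7 kcal/mol, which counts as about the same.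

What happens when the low modes get their own treatment? The answer is a barrier in free energy (low modes after Grimme, 1 atm) above the minimum at the reactant end of the path at ωB97M-V/def2-TZVP//B3LYP-D3(BJ)/def2-SVP in the gas phase that comes to 4.9 kcal/mol. Going from electronic energy to free energy (low modes after Grimme, 1 atm) at B3LYP-D3(BJ)/def2-SVP in the gas phase moves the barrier, counted from the minimum at the reactant end of the path, by 0.1 kcal/mol, which counts as about the same.

And the standard state? The other choice brings a barrier in free energy (harmonic, 1 M) above the minimum at the reactant end of the path at ωB97M-V/def2-TZVP//B3LYP-D3(BJ)/def2-SVP in the gas phase that comes to 5.4 kcal/mol. With the low modes treated as before, the step shows a barrier in free energy (low modes after Grimme, 1 M) above the minimum at the reactant end of the path at ωB97M-V/def2-TZVP//B3LYP-D3(BJ)/def2-SVP in the gas phase that comes to 4.9 kcal/mol. Going from electronic energy to free energy (harmonic, 1 M) at B3LYP-D3(BJ)/def2-SVP in the gas phase moves the barrier, counted from the minimum at the reactant end of the path, by 0.7 kcal/mol, which counts as about the same. Likewise, going from electronic energy to free energy (low modes after Grimme, 1 M) at B3LYP-D3(BJ)/def2-SVP in the gas phase moves the barrier, counted from the minimum at the reactant end of the path, by 0.1 kcal/mol, which counts as about the same.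

What do other levels make of the same structures? The barrier in electronic energy above the minimum at the reactant end of the path in the gas phase, always with the saddle point and the minima on both sides as optimised at B3LYP-D3(BJ)/def2-SVP, comes to 5.8 kcal/mol at B3LYP-D3(BJ)/def2-SVP, 6.1 kcal/mol at B3LYP/6-31G(d), 4.7 kcal/mol at B3LYP-D3(BJ)/6-31G(d), 5.9 kcal/mol at PBE0-D3(BJ)/def2-SVP and 4.8 kcal/mol at ωB97M-V/def2-TZVP.

How does each of these stand against the level of the geometries? Taken singly, in electronic energy in the gas phase, the change from B3LYP-D3(BJ)/def2-SVP to B3LYP/6-31G(d)//B3LYP-D3(BJ)/def2-SVP moves the barrier, counted from the minimum at the reactant end of the path, by 0.3 kcal/mol, which counts as about the same. Next, in electronic energy in the gas phase, the change from B3LYP-D3(BJ)/def2-SVP to PBE0-D3(BJ)/def2-SVP//B3LYP-D3(BJ)/def2-SVP moves the barrier, counted from the minimum at the reactant end of the path, by 0.1 kcal/mol, which counts as about the same. The remaining comparison reads differently in its wording: in electronic energy in the gas phase, the change from B3LYP-D3(BJ)/def2-SVP to B3LYP-D3(BJ)/6-31G(d)//B3LYP-D3(BJ)/def2-SVP lowers the barrier, counted from the minimum at the reactant end of the path, by 1.1 kcal/mol.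

Where does the step lead?

The step has a reaction energy of -46.8 kcal/mol in electronic energy between the minima at the two ends of the path at B3LYP-D3(BJ)/def2-SVP in the gas phase.

The step has a reaction energy of -54.4 kcal/mol in electronic energy between the minima at the two ends of the path at ωB97M-V/def2-TZVP//B3LYP-D3(BJ)/def2-SVP in the gas phase.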